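`N[c:9]1o[cH:8][cH:2][c:6]1N`

I start with the bonds. C9-C8 forms. That is the only new bond as drawn. C9-C6 drops to a single bond. C6-C2 rises to a double bond. C8-C2 drops to a single bond. Nothing is cut.

Now the structures. The reactant is `N[c:9]1o[cH:8][cH:2][c:6]1N`, a ring of five atoms: one oxygen and four carbons. C9 and C8 both sit next to that oxygen. C9 carries an amino group, C6 carries the other one. C8 and C2 each carry a hydrogen. The product is `N[C:9]12O[CH:8]1[CH:2]=[C:6]2N`. The new bond joins the two carbons that flank the oxygen, so the oxygen ends up in a ring of three atoms with C9 and C8. The four carbons close a ring of four atoms, with the one remaining double bond between C6 and C2. Two small rings share one edge.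

At the saddle point the reacting atoms C8 and C9 form a ring of three atoms with the bridging oxygen. I note that and move on.

The saddle point and the minima on both sides were optimised at B3LYP-D3(BJ)/def2-SVP. The other two levels are single points on those geometries. What do I want to know? How high is the barrier? How much does it move when the level changes? Which way does each change go?

I need a convention before any energy: energies are given in electronic energy at B3LYP-D3(BJ)/def2-SVP in the gas phase, unless something else is named, and a barrier is counted from the minimum at the reactant end of the path.

Shifts come next, one level after the other. For the step to the other hybrid, the calculation gives a plain answer: in electronic energy in the gas phase, the change from B3LYP-D3(BJ)/def2-SVP to M06-2X/def2-TZVP//B3LYP-D3(BJ)/def2-SVP moves the barrier, counted from the minimum at the reactant end of the path, by 0.6 kcal/mol, which counts as about the same. Then the third level, where the calculation says that in electronic energy in the gas phase, the change from B3LYP-D3(BJ)/def2-SVP to ωB97M-V/def2-TZVP//B3LYP-D3(BJ)/def2-SVP lowers the barrier, counted from the minimum at the reactant end of the path, by 1.1 kcal/mol.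

Now the barriers themselves, in the same order of levels. According to the calculation, with the saddle point and the minima on both sides kept as optimised at B3LYP-D3(BJ)/def2-SVP, the barrier in electronic energy above the minimum at the reactant end of the path in the gas phase comes to 89.8 kcal/mol at B3LYP-D3(BJ)/def2-SVP, 90.4 kcal/mol at M06-2X/def2-TZVP and 88.7 kcal/mol at ωB97M-V/def2-TZVP.

What about the other end of the path? How does the bicyclic product stand against the reactant? At the geometry's own level the calculation gives a reaction energy of 61.6 kcal/mol in electronic energy between the minima at the two ends of the path at B3LYP-D3(BJ)/def2-SVP in the gas phase. The second level yields a reaction energy of 58.5 kcal/mol in electronic energy between the minima at the two ends of the path at M06-2X/def2-TZVP//B3LYP-D3(BJ)/def2-SVP in the gas phase. The third level yields a reaction energy of 57.2 kcal/mol in electronic energy between the minima at the two ends of the path at ωB97M-V/def2-TZVP//B3LYP-D3(BJ)/def2-SVP in the gas phase.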